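`N#C[C:9](=[CH2:5])[CH-:2][N+:3]#[C:6]c1cccc([N+](=O)[O-])c1`

The structures as drawn place a cyano group on C9 and, on C6, an aryl group: a phenyl ring that bears a nitro group meta to C6: `N#C[C:9](=[CH2:5])[CH-:2][N+:3]#[C:6]c1cccc([N+](=O)[O-])c1>>N#C[C:9]1=[CH:2][N:3]=[C:6](c2cccc([N+](=O)[O-])c2)[CH2:5]1`. The step drawn here, read from left to right, is a 1,5-electrocyclisation of a C-vinyl nitrile ylide.

In the reactant the reacting atoms form an open chain, C5, C9, C2, N3, C6, and C5 and C6 are its two ends. C5 is a methylene end, with two hydrogens and a double bond to C9. C9 carries no hydrogen; its partners are C5, C2 and the carbon of the cyano group. C2 carries one hydrogen and a formal negative charge, and it stands between C9 and N3. N3 carries a formal positive charge and is triply bonded to C6, whose other partner is the aryl group.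

The product is a five-membered ring made up of C9, C2, N3, C6 and C5, with N3 as its one nitrogen atom. The new bond is C6-C5, which closes this ring between the methylene end and the carbon that bears the aryl group. C5 now stands as a ring methylene between C6 and C9, and C6 has three partners: N3, C5 and the aryl group. No bond is lost outright on the product side. C9-C5 drops to a single bond, and C2-C9 rises to a double bond, which leaves the cyano group on a doubly bonded ring carbon. The triple bond C6-N3 drops to a double bond. The formal charges on C2 and N3 are gone on the product side.

The two levels differ in how the energy is computed, not in the structures: the geometries are those of B3LYP-D3(BJ)/def2-SVP; all energies are electronic energies in the gas phase; reaction energies are differences between the reactant and the product, each at its lowest located minimum. This step's reaction energy reads -45.8 kcal/mol at B3LYP-D3(BJ)/def2-SVP and -54.4 kcal/mol at ωB97M-V/def2-TZVP: a shift of -8.6 kcal/mol. Among the 145 steps counted for this class, the shift has its median at -8.9 kcal/mol; -9.8 kcal/mol to -7.4 kcal/mol holds eight of ten; this step, one of those counted, lies inside that span. On a further step of the class, take 8.9 kcal/mol off the value at B3LYP-D3(BJ)/def2-SVP, and the result estimates that step's reaction energy at ωB97M-V/def2-TZVP, allowing 1.5 kcal/mol, that span's farthest reach from its median; such a margin covers the move from one level to the other and says nothing of the error left at the second. This step by the rule: -45.8 kcal/mol less 8.9 kcal/mol comes to -54.7 kcal/mol; the calculation at ωB97M-V/def2-TZVP has -54.4 kcal/mol; the two values lie 0.3 kcal/mol apart, inside the margin; without the median shift the two values lie 8.6 kcal/mol apart.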